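`N/[N:1]=[C:3](\O)[N:7]=[CH2:4]`

The bond to be made is C4-N1, and as drawn nothing has to break. In the reactant `N/[N:1]=[C:3](\O)[N:7]=[CH2:4]` the atoms N1, C3, N7 and C4 stand in a chain: N1 is doubly bonded to C3, C3 is singly bonded to N7, and N7 is doubly bonded to the methylene carbon C4. N1 also bears an amino group and C3 a hydroxyl group. In the product `N[N:1]1[CH2:4][N:7]=[C:3]1O` the two ends of that chain are joined, so a ring of four atoms is closed. The double bonds are then drawn in other places. C4-N7 drops to a single bond, C3-N7 rises to a double bond, and C3-N1 drops to a single bond.

A sceptic takes nothing from the drawing beyond this and asks what has to be known. How long is C4-N1 at the points along the way, and how much bond is there? What does each of these points cost in energy? Where on the path does the transition state lie? How high is the barrier, and does a second level of theory give another value for it?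

Two conventions have to be fixed at the outset. On the energies: unless something else is named, an energy here is an electronic energy at B3LYP-D3(BJ)/def2-SVP in the gas phase, and a barrier is counted from the minimum at the reactant end of the path. On the bonding: by bond order is meant the Wiberg bond order in the IAO basis, by charge the IAO charge.

Now the path can be walked from the reactant end, with the eye on the gap between the methylene carbon and the nitrogen that bears the amino group. 1% into the stretch of the path in which the bonds change, the electronic energy at B3LYP-D3(BJ)/def2-SVP in the gas phase stands at 10.5 kcal/mol above the minimum at the reactant end of the path; C4-N1 is 2.44 Å long (bond order 0.11).

The next thing to know is where the change of the new bond is centred. In the calculation, C4-N1 reaches half of its change at 53% of the stretch of the path in which the bonds change. And the saddle point itself? On the same scale, the transition state comes at 56% of that stretch. In terms of the bonds, judged by how far the bond changes have come, the transition state is central. Is there any pause on the way, any second episode? As computed, the path runs in one stage.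

Beyond the saddle point the same two atoms are the ones to watch, together with the energy that remains. 74% into the stretch of the path in which the bonds change, the electronic energy at B3LYP-D3(BJ)/def2-SVP in the gas phase stands at 28.8 kcal/mol above the minimum at the reactant end of the path; C4-N1 is 1.80 Å long (bond order 0.72).

What is left is the height of the top. The path's own level yields a barrier of 32.3 kcal/mol in electronic energy above the minimum at the reactant end of the path at B3LYP-D3(BJ)/def2-SVP in the gas phase. A single-point energy on the same geometries yields a barrier of 33.3 kcal/mol in electronic energy above the minimum at the reactant end of the path at ωB97M-V/def2-TZVP//B3LYP-D3(BJ)/def2-SVP in the gas phase.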